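`Clc1cccc(C[C:7]#[CH:5])c1.C[S:2][OH:9]`

C7-H9 and C5-S2 have to form and O9-H9 has to break in `Clc1cccc(C[C:7]#[CH:5])c1.C[S:2][OH:9]>>C[S@@:2](/[CH:5]=[CH:7]/Cc1cccc(Cl)c1)=[O:9]`. As drawn, from left to right, this step is a syn addition of a sulfenic acid to an alkyne over five centres, giving the vinyl sulfoxide. One reactant, `[CH:5]#[C:7]Cc1cccc(Cl)c1`, is a terminal alkyne: C5 is the end carbon and bears its own hydrogen, and C7 bears a methylene group that links it to a benzene ring with a chlorine atom meta to that link. The other reactant, `C[S:2][OH:9]`, is the sulfenic acid: S2 bears a methyl group and O9, and O9 bears H9. C5-C7 is a triple bond in the alkyne and a double bond in the product. In that product, `C[S@:2](=[O:9])/[CH:5]=[CH:7]/Cc1cccc(Cl)c1`, S2 is drawn with its methyl group, the new bond to C5 and a double bond to O9, and C7 now bears the former H9 beside its methylene group. The sulfur on C5 and the methylene group on C7 stand trans across the double bond as drawn. Both barriers are electronic energies in the gas phase, counted from the separated molecules, on geometries from B3LYP-D3(BJ)/def2-SVP. From M06-2X/def2-TZVP to ωB97M-V/def2-TZVP this step's barrier goes from 16.0 kcal/mol to 15.5 kcal/mol: by -0.5 kcal/mol. The median move among 338 steps of its class computed alike is -0.6 kcal/mol; eight of ten moves range from -1.1 kcal/mol to -0.3 kcal/mol: this step lies inside that span. To estimate the barrier at ωB97M-V/def2-TZVP of a next step computed alike, take its barrier at M06-2X/def2-TZVP, add the median of the class and keep 0.5 kcal/mol as allowance; eight of ten or more of the counted steps lay inside. The bare distance between this step's two barriers is 0.5 kcal/mol; adding the median gives 15.4 kcal/mol and leaves 0.1 kcal/mol: within the allowance. This step belongs to the 338 steps counted.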